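The bonds that have to be made and broken are read from the labelled atoms of `C/[N+:8]([CH2-:7])=[CH:1]\C#N.CS(=O)(=O)/[CH:9]=[CH:2]/C>>CS(=O)(=O)[C@@H:9]1[CH2:7][N:8](C)[C@@H:1](C#N)[C@H:2]1C`. The step drawn here, read from left to right, is a 1,3-dipolar cycloaddition of an azomethine ylide to an alkene. Two bonds form, C1-C2 and C7-C9, and no bond breaks outright; C2-C9 and C1-N8 each drop to a single bond. The ylide is a three-atom unit running C7, N8, C1. C7 is a methylene carbon drawn with the formal negative charge. N8 carries the formal positive charge, a methyl group and the double bond to C1. C1 bears one hydrogen and a cyano group, and as drawn the cyano group and the methyl group on N8 stand cis across that double bond. The alkene is a neutral molecule with C2 and C9 as its two carbons. C9 bears one hydrogen and a methylsulfonyl group, C2 bears one hydrogen and a methyl group, and these two substituents stand trans across the double bond. The new bonds pair the ends of the ylide with the alkene carbons: C1, with its cyano group, meets C2, with its methyl group, and C7, the methylene end, meets C9, with its sulfonyl group. The transition state has the exo shape. The product is a five-membered ring of C1, C2, C9, C7 and N8, a pyrrolidine with no formal charges. N8 is a ring amine nitrogen with its methyl group, C7 is a ring methylene, and C1, C2 and C9 are saturated stereocentres bearing the cyano, methyl and methylsulfonyl groups in that order. Geometries from B3LYP-D3(BJ)/def2-SVP; on them electronic energies in the gas phase, barriers from the complex of the two partners. The barriers here count from the complex to which the two molecules first bind: at B3LYP-D3(BJ)/def2-SVP it lies 14.6 kcal/mol below them, and from them the barrier would read -11.2 kcal/mol, a negative number. Keep basis-set superposition in mind: with a double-zeta basis, partners that sit close use each other's basis functions, so the complex and the saddle point both come out a few kcal/mol too low relative to the separated molecules. The barrier of this step: 3.4 kcal/mol at B3LYP-D3(BJ)/def2-SVP; 4.8 kcal/mol at B3LYP-D3(BJ)/def2-TZVP; the move, +1.4 kcal/mol. That move has a median of +1.4 kcal/mol in its class (308 steps computed alike) and runs from +0.8 kcal/mol to +1.9 kcal/mol in eight of ten: this step lies inside that span. The barrier at B3LYP-D3(BJ)/def2-SVP with the class's median added came within 0.6 kcal/mol of the barrier at B3LYP-D3(BJ)/def2-TZVP in eight of ten or more of these steps: allow for as much on a next step of the class. For this step the sum is 4.8 kcal/mol and the barrier at B3LYP-D3(BJ)/def2-TZVP 4.8 kcal/mol: 0.0 kcal/mol apart, within the allowance; without the median added the miss is 1.4 kcal/mol; this step is itself among the 308 steps counted.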